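The structures as drawn already fix the main points of this case. The furan `CO[c:7]1o[cH:2][cH:5][cH:8]1` carries a methoxy group on C7, while C2, at the other side of the ring oxygen, bears only hydrogen. The imine `C/[N:4]=[CH:6]/c1ccncc1` has a methyl group on N4 and a 4-pyridyl group on C6. Its counterpart in the pair, `C/[N:4]=[CH:6]/C1CC1`, has a cyclopropyl group on C6 and is otherwise identical. The whole reaction is drawn as `CO[c:7]1o[cH:2][cH:5][cH:8]1.C/[N:4]=[CH:6]/c1ccncc1>>CO[C@@:7]12O[C@@H:2]([CH:5]=[CH:8]1)[C@H:6](c1ccncc1)[N:4]2C`. Two bonds form, C2-C6 and C7-N4, and the ring oxygen remains as a bridge between C2 and C7 in the product. C5-C8 rises to a double bond, while C2-C5, C8-C7 and C6-N4 each drop to a single bond. The one change therefore sits directly on C6, an atom that gains a bond, and N4 stands next to it.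

From these structures the forecaster reasoned that the methoxy group would make the furan the nucleophile and the imine the electrophile. It expected the 4-pyridyl ring to lower the empty orbital of the imine and to delocalize negative charge arriving on that fragment. A cyclopropyl group should raise that orbital and make C6 less electrophilic. The forecaster concluded that the 4-pyridyl member would have the lower barrier and estimated how far below the other it would lie.

The setting, unless another is named: electronic energy, ωB97M-V/def2-TZVP//B3LYP-D3(BJ)/def2-SVP, the gas phase, with a barrier measured from the separated molecules. On the direction of the effect, the blind forecast that the 4-pyridyl member would have the lower barrier holds: the barrier in electronic energy above the separated molecules at ωB97M-V/def2-TZVP//B3LYP-D3(BJ)/def2-SVP in the gas phase for the cyclopropyl member, 22.5 kcal/mol, is higher than that for the 4-pyridyl member, 20.4 kcal/mol. As to its size, the blind forecast of 5.0 kcal/mol for the gap by which the 4-pyridyl member would lie below the other, both barriers taken in electronic energy above the separated molecules at ωB97M-V/def2-TZVP//B3LYP-D3(BJ)/def2-SVP in the gas phase, came out 2.9 kcal/mol too large. In the calculation, the barrier in electronic energy above the separated molecules at ωB97M-V/def2-TZVP//B3LYP-D3(BJ)/def2-SVP in the gas phase of the 4-pyridyl member lies 2.1 kcal/mol below that of the cyclopropyl member. For comparison, the barrier in electronic energy above the separated molecules at B3LYP-D3(BJ)/def2-SVP in the gas phase for the cyclopropyl member, 19.4 kcal/mol, is higher than that for the 4-pyridyl member, 17.4 kcal/mol.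

Each transition state can now be examined one bond at a time. Bond orders are Wiberg bond orders in the IAO basis, at B3LYP-D3(BJ)/def2-SVP. The varied group stands on C6, and the bond closing on that atom is the one to ask about now. C2-C6 at the transition state of the cyclopropyl member, 2.00 Å, is shorter than that bond at the transition state of the 4-pyridyl member, 2.12 Å. In terms of bond order, C2-C6 has covered 53% of the way to its product bond order at the transition state of the cyclopropyl member, and C2-C6 has covered 48% of the way to its product bond order at the transition state of the 4-pyridyl member. The other forming bond lies at N4, beside the carbon that holds the varied group. C7-N4 at the transition state of the cyclopropyl member, 2.07 Å, is longer than that bond at the transition state of the 4-pyridyl member, 1.92 Å. The share of its change in bond order that C7-N4 has made at the transition state of the cyclopropyl member, 40%, is smaller than that at the transition state of the 4-pyridyl member, 50%. Along the path, the transition state is central in both members. At the far end of the step stands the product, and here the reaction energy in electronic energy between the separate, relaxed molecules of the two sides at ωB97M-V/def2-TZVP//B3LYP-D3(BJ)/def2-SVP in the gas phase for the cyclopropyl member, -9.0 kcal/mol, and that for the 4-pyridyl member, -9.4 kcal/mol, are about the same.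

Which C7-N4 distance goes with which barrier in this pair?

In this pair the lower barrier in electronic energy above the separated molecules at ωB97M-V/def2-TZVP//B3LYP-D3(BJ)/def2-SVP in the gas phase goes with the shorter C7-N4 distance at the transition state.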